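`O=[C:6]([N:5]=[N+:3]=[N-:2])[C:9]1(c2ccc(Br)cc2)CCC1`

C9-N5 has to be made, and C9-C6 and N5-N3 have to be broken, in `O=[C:6]([N:5]=[N+:3]=[N-:2])[C:9]1(c2ccc(Br)cc2)CCC1>>[N:2]#[N:3].O=[C:6]=[N:5][C:9]1(c2ccc(Br)cc2)CCC1`.

The step drawn here, read from left to right, is a Curtius rearrangement.

What is the molecule on the left? It is the acyl azide `O=[C:6]([N:5]=[N+:3]=[N-:2])[C:9]1(c2ccc(Br)cc2)CCC1`. C6 is a carbonyl carbon, bonded to C9 and to N5. N5 heads a chain of three nitrogens, N5, N3 and N2, with a positive formal charge drawn on N3 and a negative one on N2.

What surrounds the carbon at the other end of C9-C6? The molecule holds one four-membered carbon ring. C9 is a member of that ring, and its two ring neighbours are methylene carbons. C9 also carries a benzene ring with a bromine para to the point of attachment, and it bears no hydrogen.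

What stands on the right? There are two molecules. One is dinitrogen, `[N:2]#[N:3]`, made up of N2 and N3, with no formal charge on either atom. The other is the isocyanate `O=[C:6]=[N:5][C:9]1(c2ccc(Br)cc2)CCC1`, whose chain runs from the oxygen through C6 and N5 to C9.

How do the drawn bonds between the remaining partners differ across the arrow? C9 passes from C6 to N5. C6-N5 is single on the left and rises to a double bond on the right. N3-N2 is drawn double in the azide and triple in dinitrogen.

The energies are electronic, in the gas phase; only the level of the energy changes: the geometries are those of B3LYP-D3(BJ)/def2-SVP; by reaction energy is meant the difference between the separate, relaxed molecules of the two sides.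

This step's reaction energy reads -43.4 kcal/mol at B3LYP-D3(BJ)/def2-SVP and -48.8 kcal/mol at B3LYP-D3(BJ)/def2-TZVP: the reaction energy shifts by -5.4 kcal/mol.

Over 224 counted steps of this class, shifts run from -5.4 kcal/mol to -4.5 kcal/mol in eight cases of ten, with a median of -4.8 kcal/mol; this step is among those counted and lies at the lower end of that span.

As to a further step of the class, the reaction energy at B3LYP-D3(BJ)/def2-TZVP is estimated as the one at B3LYP-D3(BJ)/def2-SVP less 4.8 kcal/mol, with a margin of 0.6 kcal/mol, as far as that span reaches from the median; that margin is on the change of level alone.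

On this step: -43.4 kcal/mol less 4.8 kcal/mol gives -48.2 kcal/mol, where B3LYP-D3(BJ)/def2-TZVP gives -48.8 kcal/mol, 0.6 kcal/mol away, inside the margin.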